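`CO/[C:1]([CH:5]=[CH2:9])=[CH:6]/[CH:8]=[CH:2]\[CH3:10]`

Study notes on a one-group swap. Both molecules carry one group on C1 and differ in nothing else: a methoxy group in one, an ethoxycarbonyl (ester) group in the other. The methoxy member as drawn: `CO/[C:1]([CH:5]=[CH2:9])=[CH:6]/[CH:8]=[CH:2]\[CH3:10]>>CO[C:1](=[CH:5]/[CH3:9])/[CH:6]=[CH:8]\[CH:2]=[CH2:10]`. The ethoxycarbonyl member as drawn: `CCOC(=O)/[C:1]([CH:5]=[CH2:9])=[CH:6]/[CH:8]=[CH:2]\[CH3:10]>>CCOC(=O)[C:1](=[CH:5]/[CH3:9])/[CH:6]=[CH:8]\[CH:2]=[CH2:10]`.

Read along the chain C10, C2, C8, C6, C1, C5, C9. H10 sits on the methyl end C10 and ends up on C9, so H10-C10 breaks and H10-C9 forms. C10-C2, C8-C6 and C1-C5 rise to a double bond; C2-C8, C6-C1 and C5-C9 drop to a single bond. The group therefore sits on an atom that forms and breaks nothing itself, though two of the bonds that change order meet there. C1 is two bonds from C9 and four from C10.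

What would one expect from the structures alone? The forecaster pictured some positive character on the migrating hydrogen and some excess electron density on the chain. It reasoned that the ester group would drain part of that density through its carbonyl, lowering the transition state. The forecaster thought the methoxy group would push density into a chain that already had a surplus. It expected the methoxy group to stabilize the reactant more than the transition state. The forecaster expected the ester member to have the lower barrier. The forecaster reasoned, mistakenly, that C1 would be the least sensitive position (excess π density on such a chain in fact sits on alternate carbons, C1 among them), and it expected that to keep the gap between the members limited.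

The level is ωB97M-V/def2-TZVP//B3LYP-D3(BJ)/def2-SVP in the gas phase and the energies are given in electronic energy, unless something else is named; a barrier is counted from the reactant at its lowest located minimum. The barriers themselves: the blind forecast that the ethoxycarbonyl member would have the lower barrier holds: the barrier in electronic energy above the reactant at its lowest located minimum at ωB97M-V/def2-TZVP//B3LYP-D3(BJ)/def2-SVP in the gas phase for the ethoxycarbonyl member, 25.8 kcal/mol, is lower than that for the methoxy member, 31.4 kcal/mol. The blind forecast of 1.5 kcal/mol for the gap by which the ethoxycarbonyl member would lie below the other, both barriers taken in electronic energy above the reactant at its lowest located minimum at ωB97M-V/def2-TZVP//B3LYP-D3(BJ)/def2-SVP in the gas phase, came out 4.1 kcal/mol too small. Set side by side, the barrier in electronic energy above the reactant at its lowest located minimum at ωB97M-V/def2-TZVP//B3LYP-D3(BJ)/def2-SVP in the gas phase of the methoxy member lies 5.6 kcal/mol above that of the ethoxycarbonyl member.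

Now each member's transition state. By bond order is meant the Wiberg bond order in the IAO basis, at B3LYP-D3(BJ)/def2-SVP. The bonds to ask about are the two to H10, the breaking one and the forming one. H10-C10 and H10-C9 are about equally far along at the transition state of the methoxy member. Same two bonds in the other molecule: at the transition state of the ethoxycarbonyl member, H10-C10 and H10-C9 are about equally far along. Across the pair, the two members are about the same in the mean share of their change in bond order that the two forming and breaking bonds have made, the share of its change in bond order that H10-C9 has made, the share of its change in bond order that H10-C10 has made and the synchronicity, all at the transition state. As for the place on the path, the transition state is central in both members.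

Where does the step end? Comparing the two sides of each reaction, the reaction energy in electronic energy between the separate, relaxed molecules of the two sides at ωB97M-V/def2-TZVP//B3LYP-D3(BJ)/def2-SVP in the gas phase for the ethoxycarbonyl member, -2.1 kcal/mol, is lower than that for the methoxy member, 2.5 kcal/mol. One more look at the two barriers: the barrier in electronic energy above the reactant at its lowest located minimum at B3LYP-D3(BJ)/def2-SVP in the gas phase for the ethoxycarbonyl member, 20.7 kcal/mol, is lower than that for the methoxy member, 25.4 kcal/mol.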